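Which bonds have to be made and broken on the way through `CC(C)[C@@H:3]1[C:9](C)=[CH:6][S:8]1>>CC(C)/[CH:3]=[C:9](\C)[CH:6]=[S:8]`? As drawn, from left to right, this step is a four-electron ring opening of a 2H-thiete. One bond breaks, S8-C3, and none forms. What is the reactant? You are looking at a four-membered ring of C3, C9, C6 and S8, with a double bond between C9 and C6. C3 is a stereocentre carrying an isopropyl group and a hydrogen, C9 carries a methyl group, and C6 carries a hydrogen and is bonded to S8. What is new in the product? It is an open chain: C9-C3 rises to a double bond, S8-C6 rises to a double bond, and C6-C9 drops to a single bond. S8 is now the terminal sulfur of a thioaldehyde, and the isopropyl and methyl groups are drawn cis across the new alkene. Geometries from B3LYP-D3(BJ)/def2-SVP; on them electronic energies in the gas phase, barriers from the reactant at its lowest located minimum. At B3LYP-D3(BJ)/def2-SVP this step's barrier is 23.4 kcal/mol, at ωB97M-V/def2-TZVP 29.0 kcal/mol: a move by +5.6 kcal/mol. Its class, 106 steps computed alike, has a median of +6.3 kcal/mol for that change, with eight of ten from +5.5 kcal/mol to +7.8 kcal/mol: this step lies inside that span. On a next step computed alike the B3LYP-D3(BJ)/def2-SVP barrier and the class's median together estimate the barrier that ωB97M-V/def2-TZVP would give, allowance 1.5 kcal/mol: eight of ten or more of the counted steps lay inside. This step's own barriers, 23.4 kcal/mol at B3LYP-D3(BJ)/def2-SVP and 29.0 kcal/mol at ωB97M-V/def2-TZVP, differ by 5.6 kcal/mol; the median puts the sum at 29.7 kcal/mol, a distance of 0.7 kcal/mol: within the allowance. This step belongs to the 106 steps counted.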